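How high is the barrier in this pyrazole? `c1c(c[cH:4][c:5](-[n:11]2[n:6]c(-c3ccccc3)[cH:2][c:8]2-[c:12]2[c:7](c(OC)c(c[c:10]2[OH:1])OC)[O:9]C)c1)OC` The moving part is the bond C8-C12, which joins the pyrazole ring to a substituted benzene ring. No bond forms or breaks: this is the passage of two joined aromatic rings through a common plane. Around C8-C12, C2 bears a hydrogen, N11 bears an aryl ring, C7 bears a methoxy group and C10 bears a hydroxy group. The source of both energies and geometries is a neural network potential named OrbMol v2.

The forecaster began with the crowding around the bond: both ortho positions of the benzene ring were occupied and N11 carried the methoxyphenyl ring, so the start had to be strongly twisted, with the hydroxyl leaning toward the face of the pyrazole ring or N11 and pulling the angle a little below perpendicular. In the flat form it took the hard contact to be O9 and its methyl against N11 and C5, with the neighbouring methoxy group buttressing the one on C7 so that it could not easily bend away. The aryl ring on N11, it reasoned, could turn perpendicular and present its flat face, relieving part of that strain. The other side looked mild, for O1 faced H2 and, with the hydroxyl hydrogen turned away, the contact seemed tolerable and even slightly attractive. The pyrazole ring splayed its substituents outward, which in its view lowered the barrier relative to a comparable biaryl of two benzene rings. Bond-angle bending and ring bending were taken to absorb much of the remaining clash, leaving a substantial but not locking barrier.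

The potential imitates ωB97M-V/def2-TZVPD. The twist of one ring against the other is about 65° at the start, 3° at the saddle and about 60° at the end. The guess of 65° for the twist at the start met the computed value. Energies are gas-phase electronic energy, counted from the starting minimum, except where stated. The calculation gives a saddle point 15.4 kcal/mol above the start in electronic energy and a free energy barrier of 16.7 kcal/mol at 298 K (Grimme's treatment of low modes). One initial conformer underlies the barrier. On the barrier in electronic energy the forecaster offered 15.0 kcal/mol, which is 0.4 kcal/mol too low.

The geometry of the passage comes next. At the transition state N11 faces C7 and C2 faces C10. The torsion N11-C8-C12-C10 measures 179° in the transition state. On the edge where N11 faces C7, the closest contact at the saddle point is C5···O9 at 2.62 Å. On the edge where C2 faces C10, the closest contact at the transition state is H2···O1 at 2.04 Å. The group joined through C5-N11 turns as well. At the start the angle C2-C8-C12 is 130°, at the transition state 125°, at the end 131°.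

The two ends of the motion complete the account. The end minus the start is 0.3 kcal/mol in electronic energy, too little to call one the lower. The free energy of the step at 298 K comes to -0.2 kcal/mol. The passage with N11 facing C10 was not computed.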